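Look at `C/[CH:7]=[N:4]\[C:9](N)(O)[NH:1]C>>C[CH:7](/[N:4]=[C:9](\N)O)[NH:1]C` and ask what sits on the atoms that react: C7 carries a methyl group and a hydrogen, N1 carries a methyl group and a hydrogen, and C9 carries an amino group and a hydroxyl group beside its links to N1 and N4. A carbon-nitrogen bond forms, a carbon-nitrogen bond breaks, a carbon-nitrogen single bond becomes a double bond and a carbon-nitrogen double bond becomes a single bond: this pattern the step shares with the other members of its class, steps that start from one molecule, all from a public data set, all recomputed alike. In the steps of one class the same bonds change and the same ones share an atom; the members have at most 10 non-hydrogen atoms.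

Now take the step itself. What is the reactant? It is one open-chain molecule, an imine: C7 is double-bonded to N4, and N4 has C9 as its other neighbour. C9 is a saturated carbon with four heteroatoms on it, three nitrogens and one oxygen. Which bonds must change? Compare the two sides of the arrow, and you find N1 on C9 at the left and on C7 at the right. C9-N1 breaks, and N1-C7 is the new bond. What becomes of the link between C7 and N4? C7-N4 drops to a single bond. And the link between N4 and C9? C9-N4 rises to a double bond. What do you see at the saddle point? There the reacting atoms N1, C7, N4 and C9 form a ring of four atoms. What is new in the product? C7 is now a saturated carbon bearing both N1 and N4.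

Gas phase, electronic energies, barriers from the minimum at the reactant end of the path; the geometries come from B3LYP-D3(BJ)/def2-SVP. This step's barrier is 46.0 kcal/mol at B3LYP/def2-SVP and 45.6 kcal/mol at B3LYP-D3(BJ)/def2-SVP: it moves by -0.4 kcal/mol. Over 116 steps of the class, computed alike, that change has a median of -0.7 kcal/mol; its middle eight tenths run from -2.3 kcal/mol to 0.0 kcal/mol: this step lies inside that span. The class moves by -0.7 kcal/mol in the median, by less than its allowance; on a single step the median may help or not; what carries over to a next step computed alike is the barrier at B3LYP/def2-SVP plus the class's median, with an allowance of 1.6 kcal/mol, as an estimate of the barrier at B3LYP-D3(BJ)/def2-SVP: the sum lay that near in eight of ten or more of the steps counted. This step itself: 46.0 kcal/mol at B3LYP/def2-SVP against 45.6 kcal/mol at B3LYP-D3(BJ)/def2-SVP, 0.4 kcal/mol apart; with the median added 45.3 kcal/mol, 0.3 kcal/mol apart: within the allowance. This step is one of the 116 steps counted.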